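`C[C:7](Cl)=[C:9]=O.CC(C(C)C)=[C:6]=[O:5]`

A chlorine atom and a methyl group sit on C7, which is doubly bonded to C9, while C6 is doubly bonded to O5 and to a carbon bearing a methyl group and an isopropyl group: `C[C:7](Cl)=[C:9]=O.CC(C(C)C)=[C:6]=[O:5]>>C/C(C(C)C)=[C:6]1\[C@@:7](C)(Cl)[C:9](=O)[O:5]1`. The step drawn here, read from left to right, is a [2+2] cycloaddition of two ketenes to a 4-alkylidene beta-lactone (the diketene type). Each partner is a ketene, a chain of carbon, carbon and oxygen joined by two double bonds, with two substituents on the terminal carbon. Neither terminal carbon carries a hydrogen atom. The two partners react through different double bonds of this chain. In the chlorinated ketene `C[C:7](Cl)=[C:9]=O`, the reacting double bond is C7-C9, between the substituted carbon and the central carbon. Its oxygen atom takes no new bond and stays on C9. In the other ketene, `CC(=[C:6]=[O:5])C(C)C`, the reacting double bond is C6-O5, between the central carbon and the oxygen. Its double bond from C6 to the substituted carbon stays in place and keeps the methyl and isopropyl groups. Two bonds form: C7-C6 joins the substituted carbon of the chlorinated ketene to the central carbon of its partner, and C9-O5 joins the central carbon of the chlorinated ketene to the oxygen of its partner. C7-C9 drops to a single bond, and C6-O5 drops to a single bond. The product `C/C(=[C:6]1/[O:5][C:9](=O)[C@:7]1(C)Cl)C(C)C` holds a new four-membered ring of three carbons and one oxygen. In it, C9 bears a carbonyl oxygen and O5, C7 is a stereocentre with its chlorine atom and methyl group, and C6 carries O5 and an exocyclic double bond. Barriers from the separated molecules, in electronic energy, in the gas phase, on geometries optimised at B3LYP-D3(BJ)/def2-SVP. 25.9 kcal/mol at B3LYP/def2-SVP, 18.7 kcal/mol at B3LYP-D3(BJ)/def2-SVP: this step's barrier moves by -7.2 kcal/mol between the two. The class's own record, 266 steps computed alike: a median move of -6.1 kcal/mol, eight of ten from -7.6 kcal/mol to -4.8 kcal/mol: this step lies inside that span. What to allow for on a next step of this class computed alike: 1.5 kcal/mol around the barrier at B3LYP/def2-SVP with the class's median added, as in eight of ten or more of these steps. For this step too the sum came within the allowance: 19.8 kcal/mol, 1.1 kcal/mol from its barrier at B3LYP-D3(BJ)/def2-SVP.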